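The structures as drawn, `CCC[NH2+:8][BH3-:6].C[CH:4]=[O:3]>>CCC[NH:8][BH2:6].C[CH2:4][OH:3]`, place a propyl group on N8 and a methyl group on C4, and these are the two carbon groups at the reacting atoms. The molecule on the left, `[BH3-:6][NH2+:8]CCC`, is propylamine borane: an unbranched chain of three carbons ends at N8, and N8 is bonded directly to B6. Besides the chain and B6, N8 carries the named hydrogen H8 and one unnamed hydrogen, and it bears the formal positive charge. B6 carries H6 and two unnamed hydrogens, and it bears the formal negative charge. Its partner, `C[CH:4]=[O:3]`, is acetaldehyde: C4 is double-bonded to O3 and carries the methyl group and one unnamed hydrogen, while O3 has no other neighbour.

As drawn, from left to right, this step is a transfer of two hydrogens from an amine borane to a carbonyl group.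

Two bonds form and two break. H8 leaves N8 and becomes bonded to O3, so H8-N8 breaks and H8-O3 forms. H6 leaves B6 and becomes bonded to C4, so B6-H6 breaks and H6-C4 forms. The two hydrogens come from different atoms of the amine borane, H8 from nitrogen and H6 from boron, and they arrive at different atoms of the carbonyl group, H8 at oxygen and H6 at carbon. Both transfers belong to the same step.

C4-O3 drops to a single bond, and ethanol, `C[CH2:4][OH:3]`, results: O3 is bonded to C4 and the former H8, and C4 is bonded to O3, the methyl group, the former H6 and its unnamed hydrogen. The other product, `[BH2:6][NH:8]CCC`, has N8 bonded to the propyl group, one unnamed hydrogen and B6, and B6 bonded to N8 and two unnamed hydrogens. N8 and B6 each have three neighbours here in place of four, and neither bears a formal charge. B6-N8 is drawn as a single line on both sides.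

The propyl group stands on N8, the atom that gives up H8. The methyl group stands on C4, the atom that takes up H6. B6 and O3 carry no carbon group on either side of the arrow. The path from the saddle point was followed down to both of these sides.

A bond's progress is the share made of its change in Wiberg bond order from end to end of the path; the energies, electronic, in the gas phase, at B3LYP-D3(BJ)/def2-SVP, count from the complex of the two partners. The step has a barrier of 12.3 kcal/mol and a reaction energy of -14.1 kcal/mol. The saddle point has H8-O3 at 1.35 Å (bond order 0.30), H6-C4 at 1.37 Å (bond order 0.44), H8-N8 at 1.15 Å (bond order 0.59) and B6-H6 at 1.38 Å (bond order 0.50). 39%: so far, on the mean, the four forming and breaking bonds have come at the saddle point; over 235 steps of the class, computed alike, the median is 38%, and the middle eight tenths run from 34% to 40%: this step lies at the upper edge of that span, within a point of its end. These steps split at their median reaction energy, -17.5 kcal/mol: the more downhill half has its saddle points at a median of 36%, the other half at 39%: in this class the bonds have come less far at the saddle points of the more downhill steps; this step is of the less downhill half. Three classes, computed alike and ordered by their median reaction energies, each with that median and, behind it, the median of how far the bonds have come at its saddle points: 277 steps of the kind a 1,3-dipolar cycloaddition of a diazo compound to an alkyne: -44.4 kcal/mol, 26%; this step's own class, 235 steps: -17.5 kcal/mol, 38%; 184 steps of the kind a [1,5]-sigmatropic shift of an acyl group around a cyclopentadiene ring: -2.7 kcal/mol, 49%. In this step's class the bonds have come within 4 points of the class's median in eight of ten or more of the steps: so much to allow for on a next step of the class; less far the more downhill that next step is.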